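Five atoms make up the ring in which the bonds change, and we read them from the reaction as drawn: `C1CC1[N+:1](=[CH2:2])[O-:9].CCN(C)[C:7]#[N:4]>>CCN(C)[C:7]1=[N:4][CH2:2][N:1](C2CC2)[O:9]1`. As drawn, from left to right, this step is a 1,3-dipolar cycloaddition of a nitrone to a cyano group. On the left, N1 carries a formal positive charge, a double bond to C2 and a single bond to O9, and O9 bears the formal negative charge. In the other partner, C7 is triple-bonded to N4 and also holds a nitrogen with an ethyl and a methyl group. On the right, C2-N4 is a new bond and O9-C7 is a new bond, so two bonds form and a ring of five atoms closes. C2-N1 drops to a single bond, and N4-C7, triple on the left, is drawn double on the right.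

How high is the barrier of this step? Is that one number or several? And from which zero do we count it?

Before any energy goes on the board, we fix the setting, unless another is named: electronic energy, ωB97M-V/def2-TZVP//B3LYP-D3(BJ)/def2-SVP, the gas phase, with a barrier measured from the separated molecules. The calculation places the saddle point at a 12.8 kcal/mol barrier at ωB97M-V/def2-TZVP//B3LYP-D3(BJ)/def2-SVP in the gas phase, in electronic energy, above the separated molecules.

Now we keep the same saddle point and change the kind of energy, one step at a time. With the zero-point term included, the board shows a 14.5 kcal/mol barrier at ωB97M-V/def2-TZVP//B3LYP-D3(BJ)/def2-SVP in the gas phase, in electronic energy with zero-point energy, above the separated molecules. Enthalpy comes next, as a 13.9 kcal/mol barrier at ωB97M-V/def2-TZVP//B3LYP-D3(BJ)/def2-SVP in the gas phase, in enthalpy, above the separated molecules. Then we write free energy, which gives a 26.9 kcal/mol barrier at ωB97M-V/def2-TZVP//B3LYP-D3(BJ)/def2-SVP in the gas phase, in free energy (harmonic, 1 atm), above the separated molecules. Treating the low modes separately gives a 28.0 kcal/mol barrier at ωB97M-V/def2-TZVP//B3LYP-D3(BJ)/def2-SVP in the gas phase, in free energy (low modes after Grimme, 1 atm), above the separated molecules.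

One choice remains for a free energy. The standard state of a free energy names the reference concentration of each dissolved species, the amount per volume at which its free energy is counted. The harmonic line then becomes a 25.0 kcal/mol barrier at ωB97M-V/def2-TZVP//B3LYP-D3(BJ)/def2-SVP in the gas phase, in free energy (harmonic, 1 M), above the separated molecules. The line with the low modes becomes a 26.1 kcal/mol barrier at ωB97M-V/def2-TZVP//B3LYP-D3(BJ)/def2-SVP in the gas phase, in free energy (low modes after Grimme, 1 M), above the separated molecules.

So much for the kind of energy; what about the zero? The two partners also meet in a complex, a minimum at the reactant end of the path, and that gives us a second place to start. The climb from there comes out as a 17.5 kcal/mol barrier at ωB97M-V/def2-TZVP//B3LYP-D3(BJ)/def2-SVP in the gas phase, in electronic energy, above the complex of the two partners. Counted from the complex of the two partners the barrier in electronic energy at B3LYP-D3(BJ)/def2-SVP in the gas phase is 6.9 kcal/mol higher than counted from the separated molecules. One caution: in a basis of this size each partner borrows the other's basis functions once the two are close, which lowers the complex and the transition state by a few kcal/mol against the separated molecules (basis-set superposition).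

Where does the step lead? The path shows a reaction energy of -25.4 kcal/mol at B3LYP-D3(BJ)/def2-SVP in the gas phase, in electronic energy, between the minima at the two ends of the path. The step has a reaction energy of -29.3 kcal/mol at ωB97M-V/def2-TZVP//B3LYP-D3(BJ)/def2-SVP in the gas phase, in electronic energy, between the minima at the two ends of the path.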